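`COc1ccccc1[N@H+:9](C)[BH3-:8].[CH2:6]=[O:1]`

On nitrogen N9 of `[BH3-:8][N@@H+:9](C)c1ccccc1OC` four groups are drawn: a methyl group, the hydrogen H9, the boron B8 and a 2-methoxyphenyl group. B8 carries H8 and two further hydrogens. As drawn, N9 bears the plus charge and B8 the minus charge. The partner is formaldehyde, `[CH2:6]=[O:1]`, with C6 doubly bonded to O1. Drawn whole, the step is `COc1ccccc1[N@H+:9](C)[BH3-:8].[CH2:6]=[O:1]>>COc1ccccc1[N:9](C)[BH2:8].[CH3:6][OH:1]`. H9 starts on the nitrogen and H8 on the boron, and both have to cross to the formaldehyde. H8-C6 and H9-O1 form, H9-N9 and B8-H8 break, and the two sides end as `BN(C)c1ccccc1OC` and methanol, `CO`.

Those bond changes are the same in all six members, and the methyl group stays on N9 in every one. The one place that varies is the remaining group on N9, right beside the reacting atoms.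

In three members a carbon of a benzene ring is bonded straight to N9: the 2-methoxyphenyl group above, the 4-bromophenyl group in `[BH3-:8][N@@H+:9](C)c1ccc(Br)cc1` and the 4-methoxyphenyl group in `[BH3-:8][N@@H+:9](C)c1ccc(OC)cc1`. In 2-methoxyphenyl the methoxy group stands on the ring carbon next to the one that holds N9. In the other two, the bromine or the methoxy group stands on the ring carbon opposite that one. The other three members have a saturated carbon on N9. In `[BH3-:8][N@H+:9](C)C1CCC1` that carbon belongs to the cyclobutyl group. The cyclobutyl group is a closed ring of four carbons. In `[BH3-:8][N@@H+:9](C)Cc1ccccc1` and `[BH3-:8][N@@H+:9](C)CC(C)C` a methylene stands on N9, and it leads on to a phenyl ring in benzyl and to a carbon bearing two methyl groups in isobutyl.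

How high is the climb for each member? Does it differ between the two groups of three? And what else changes from member to member along with it?

For the climb itself, what follows is electronic energy at ωB97M-V/def2-TZVP on geometries from B3LYP-D3(BJ)/def2-SVP in the gas phase, with each barrier counted from the separated molecules, wherever nothing else is named. In the calculation, the barrier in electronic energy above the separated molecules at ωB97M-V/def2-TZVP//B3LYP-D3(BJ)/def2-SVP in the gas phase for the 4-bromophenyl member, 2.6 kcal/mol, is lower than that for the 2-methoxyphenyl member, 4.2 kcal/mol. Computed across the two groups of three, the barrier in electronic energy above the separated molecules at ωB97M-V/def2-TZVP//B3LYP-D3(BJ)/def2-SVP in the gas phase for the cyclobutyl member, 3.2 kcal/mol, and that for the 4-methoxyphenyl member, 2.7 kcal/mol, are about the same. Both remaining members carry a methylene on N9, and in the calculation the barrier in electronic energy above the separated molecules at ωB97M-V/def2-TZVP//B3LYP-D3(BJ)/def2-SVP in the gas phase for the isobutyl member, 4.9 kcal/mol, is higher than that for the benzyl member, 3.4 kcal/mol. Over all six, the calculation has a range of 2.3 kcal/mol between the lowest and the highest value of the barrier in electronic energy above the separated molecules at ωB97M-V/def2-TZVP//B3LYP-D3(BJ)/def2-SVP in the gas phase in the series.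

Next comes the transition state itself, where the charges are IAO charges and the bond orders are of Wiberg's kind, in the IAO basis, at B3LYP-D3(BJ)/def2-SVP. The transition state is early in all six members.

What distances does the optimised structure show at the carbon taking up H8 and at the nitrogen giving up H9? The three members with a benzene ring carbon on N9 carry H8-C6 at 1.42 Å and H9-N9 at 1.10 Å at the transition state of the 2-methoxyphenyl member, H8-C6 at 1.40 Å and H9-N9 at 1.12 Å at the transition state of the 4-bromophenyl member and H8-C6 at 1.40 Å and H9-N9 at 1.12 Å at the transition state of the 4-methoxyphenyl member. The three with a saturated carbon there carry H8-C6 at 1.37 Å and H9-N9 at 1.13 Å at the transition state of the cyclobutyl member, H8-C6 at 1.35 Å and H9-N9 at 1.13 Å at the transition state of the benzyl member and H8-C6 at 1.34 Å and H9-N9 at 1.14 Å at the transition state of the isobutyl member.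

How much of the whole bond change has been done at that point? For the benzene ring members, on average the four forming and breaking bonds stand at 33% of their change in bond order at the transition state of the 2-methoxyphenyl member, on average the four forming and breaking bonds stand at 35% of their change in bond order at the transition state of the 4-bromophenyl member, and on average the four forming and breaking bonds stand at 35% of their change in bond order at the transition state of the 4-methoxyphenyl member. For the saturated members, on average the four forming and breaking bonds stand at 38% of their change in bond order at the transition state of the cyclobutyl member, on average the four forming and breaking bonds stand at 39% of their change in bond order at the transition state of the benzyl member, and on average the four forming and breaking bonds stand at 40% of their change in bond order at the transition state of the isobutyl member.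

Within one member, which bonds have come further, the pair around H8 or the pair around H9? Take the 2-methoxyphenyl group, the one with a substituent next to the carbon on N9. At the transition state of the 2-methoxyphenyl member, B8-H8 and H8-C6 are about equally far along, and H9-O1 and H9-N9 are about equally far along at the transition state of the 2-methoxyphenyl member. Across the two pairs, at the transition state of the 2-methoxyphenyl member, H9-N9 is less advanced than H8-C6.

Each member has two sides to its step: the starting adduct with formaldehyde on one, the boron and nitrogen product with methanol on the other. Now the reaction energies. In rising order of the reaction energy in electronic energy between the separate, relaxed molecules of the two sides at ωB97M-V/def2-TZVP//B3LYP-D3(BJ)/def2-SVP in the gas phase: the 4-bromophenyl member, -28.2 kcal/mol; the 4-methoxyphenyl member, -26.9 kcal/mol; the 2-methoxyphenyl member, -25.0 kcal/mol, and the benzyl member, -24.9 kcal/mol, and the isobutyl member, -24.8 kcal/mol, about the same; the cyclobutyl member, -23.6 kcal/mol.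

Does the lower reaction energy go along with the lower barrier here?

Among the six members, in four of the five pairs that differ in both, the lower barrier in electronic energy above the separated molecules at ωB97M-V/def2-TZVP//B3LYP-D3(BJ)/def2-SVP in the gas phase goes with the lower reaction energy between the separate, relaxed molecules of the two sides, in the other one with the higher; in one further pair the barrier differs though the reaction energy does not.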